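In `CC(=O)Oc1cc[c:6]2c(c1)[c:9]([C:8](=[O:2])[O-:5])[n:10][o:7]2>>CC(=O)Oc1cc[c:6]([O-:7])c([C:9]#[N:10])c1.[C:8](=[O:2])=[O:5]`, two bonds have to break, C8-C9 and N10-O7, and the remaining changes lie in bonds already present. The step drawn here, read from left to right, is a Kemp decarboxylation, in which a 1,2-benzisoxazole-3-carboxylate loses carbon dioxide as the N-O bond breaks, drawn as one step.

The reactant holds a five-membered ring fused to a benzene ring. That five-membered ring carries the carboxylate on C9, and its heteroatoms N10 and O7 are bonded to each other. The formal negative charge stands on O5, and an ester group sits on the benzene ring, para to C6. On the product side, O5-C8 rises to a double bond in carbon dioxide, C9-N10 rises to the triple bond of a cyano group, and the formal negative charge stands on O7.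

Do the two breaks belong to one stage, or does an intermediate lie between them? Which bond has gone further at the saddle point, and where does that point lie between the two ends? How much negative charge has reached O7 by then?

The path has a single stage. By bond order is meant the Wiberg bond order in the IAO basis, by charge the IAO charge, at B3LYP-D3(BJ)/ma-def2-SVP (with p functions on hydrogen). The reactant has a C8-C9 distance of 1.53 Å at the reactant end of the path and an N10-O7 distance of 1.40 Å. The saddle point shows C8-C9 at 1.81 Å and N10-O7 at 2.11 Å at the transition state. Now the comparison of the two breaking bonds: the bond order of C8-C9 at the transition state, 0.50, is larger than that of N10-O7, 0.36. In terms of progress, C8-C9 has made 46% of its change in bond order at the transition state, while N10-O7 has made 67% of its change in bond order. Along the path C8-C9 lags behind N10-O7, and the calculation assigns the step a synchronicity of 0.81 at the transition state. As for the position of the saddle point, on average the two breaking bonds stand at 56% of their change in bond order at the transition state, and this is a central transition state. For the two multiple bonds of the product side, the same structure holds O5-C8 with a bond order of 1.67 at the transition state and C9-N10 with a bond order of 2.14.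

What becomes of the atom that separates from N10? The calculation has O7 with a charge of -0.20 e at the reactant end of the path and O7 with a charge of -0.51 e at the transition state.

There remain the height of the step and the place where it ends. For these, energies are given in electronic energy at ωB97M-V/def2-TZVP//B3LYP-D3(BJ)/ma-def2-SVP (with p functions on hydrogen) in a conductor-like polarizable continuum model of acetonitrile and a barrier is counted from the minimum at the reactant end of the path, unless something else is named; the geometries were optimised in that medium too. The climb comes out as a 28.6 kcal/mol barrier at ωB97M-V/def2-TZVP//B3LYP-D3(BJ)/ma-def2-SVP (with p functions on hydrogen) in a conductor-like polarizable continuum model of acetonitrile, in electronic energy, above the minimum at the reactant end of the path. How does the medium enter? The barrier, counted from the reactant at its lowest located minimum, rises by 11.9 kcal/mol on the way from the gas phase into a conductor-like polarizable continuum model of acetonitrile, at B3LYP-D3(BJ)/ma-def2-SVP (with p functions on hydrogen), both on the geometries optimised in a conductor-like polarizable continuum model of acetonitrile, in electronic energy. The step closes with a reaction energy of -24.2 kcal/mol at ωB97M-V/def2-TZVP//B3LYP-D3(BJ)/ma-def2-SVP (with p functions on hydrogen) in a conductor-like polarizable continuum model of acetonitrile, in electronic energy, between the minima at the two ends of the path.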